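Start from the drawing: `C=C=[C:3]=[N:9][C:4](=C)[CH3:5]>>C=C=[C:3]([N:9]=[C:4]=C)[CH3:5]`. The forecaster thought of a methyl group walking over a nitrogen. C5 sits on C4 in the reactant and on C3 in the product, with N9 between those two carbons. C5-C4 breaks and C5-C3 forms. C4-N9 rises to a double bond and N9-C3 drops to a single bond. On paper that is one carbon moved and one double bond shifted along the chain.

The forecaster reasoned that splitting the long cumulated chain into two shorter units should release a good deal of energy. That should make the step run clearly downhill, and it should put the saddle on the reactant side. The forecaster judged that a methyl group had no lone pair or pi system to support a bridge over the nitrogen. The short path should force an awkward suprafacial geometry, and the shift should be costly by nature. The forecaster assumed that the cumulene carbons would be electron-poor and would take the incoming group readily, and that the nitrogen lone pair could lend some help. A chemist reading it this way would pencil in a barrier that was high yet passable. The forecaster pictured a lopsided bridge at the saddle. C5-C4 should be stretched only a little past a single bond, and C5-C3 should stay the longer of the two. That lopsided shape would mark the transition state as early.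

Now the calculation. Energies come first, and barriers are counted from the minimum at the reactant end of the path; unless something else is named they are given in electronic energy, in the gas phase, at ωB97M-V/def2-TZVP//B3LYP-D3(BJ)/def2-SVP. The step as a whole carries a -1.9 kcal/mol reaction energy in electronic energy between the minima at the two ends of the path at ωB97M-V/def2-TZVP//B3LYP-D3(BJ)/def2-SVP in the gas phase. At this level the step lies closer to thermoneutral than the clearly downhill one that the forecaster expected. Next is the climb itself: the barrier in electronic energy above the minimum at the reactant end of the path in the gas phase, always with the saddle point and the minima on both sides as optimised at B3LYP-D3(BJ)/def2-SVP, comes to 95.1 kcal/mol at B3LYP-D3(BJ)/def2-SVP, 97.4 kcal/mol at M06-2X/def2-TZVP and 96.7 kcal/mol at ωB97M-V/def2-TZVP. The blind forecast of 42.0 kcal/mol for the barrier in electronic energy above the minimum at the reactant end of the path at ωB97M-V/def2-TZVP//B3LYP-D3(BJ)/def2-SVP in the gas phase lies 54.7 kcal/mol under the calculated value.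

Now the geometry. The saddle point has a single imaginary frequency of 935i cm-1, and the path runs in one stage. The bond that breaks begins as C5-C4 measuring 1.50 Å at the reactant end of the path, and the saddle point has C5-C4 measuring 2.16 Å at the transition state. The forecast of 1.95 Å for C5-C4 is 0.21 Å shorter than the calculated value. The new bond finishes as C5-C3 measuring 1.51 Å at the product end of the path, and the saddle point has C5-C3 measuring 2.19 Å at the transition state. The forecast of 2.08 Å for C5-C3 is 0.11 Å shorter than the calculated value and counts as a hit.

Next comes how far each bond has travelled, where by bond order is meant the Wiberg bond order in the IAO basis, by charge the IAO charge, at B3LYP-D3(BJ)/def2-SVP. Around the methyl carbon the saddle point has C5-C3 with a bond order of 0.40 at the transition state and C5-C4 with a bond order of 0.39. The rest of the ring of four reacting atoms has C4-N9 with a bond order of 1.53 and N9-C3 with a bond order of 1.39. The carbon on the move carries -0.41 e on C5 at the reactant end of the path and -0.48 e on C5 at the transition state. C5-C3 stands at 40% of its change in bond order, and C5-C4 stands at 62% of its change in bond order. At the transition state, C5-C4 is further along than C5-C3. The two forming and breaking bonds have made 51% of their change in bond order on average at the transition state, with a synchronicity of 0.78 at the transition state.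

That leaves the overall look of the saddle. The blind forecast that the transition state would be early does not hold: this is a central transition state.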